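We begin at the reactant end of the path, where every bond stands as drawn: `N#Cc1ccc([N:6]=[N+:1]=[N-:8])cc1.CO[C:4](C)=[CH2:7]>>CO[C@@:4]1(C)[N:8]=[N:1][N:6](c2ccc(C#N)cc2)[CH2:7]1`. As drawn, from left to right, this step is a 1,3-dipolar cycloaddition of an azide to an alkene. Let us read the left side atom by atom, slowly, at the board. The azide chain runs N6, N1, N8, and N6 is the nitrogen bonded to the benzene ring. That ring carries a cyano group at the position opposite N6. N1 bears the formal plus charge and N8 the formal minus charge. In the alkene, C7 is the methylene end, and C4 carries a methyl group and a methoxy group.

Now the right side. N6 is bonded to C7, and N8 is bonded to C4. Two bonds form, then: N6-C7 and N8-C4. The product holds a ring of five atoms, three nitrogens and two carbons. Comparing the two sides, N6-N1 drops to a single bond and C7-C4 drops to a single bond. N1-N8 is drawn double on both sides. C4 keeps its methyl and methoxy groups, and N6 keeps its aryl group. C4 is a stereocentre in the product as drawn.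

Throughout, the level is B3LYP-D3(BJ)/def2-SVP in the gas phase, the energies are given in electronic energy and a barrier is counted from the complex of the two partners, unless something else is named. As for the bonds, the bond orders are of Wiberg's kind, in the IAO basis. The path has a single stage.

Let us look at N6 and C7, and at N8 and C4, the atoms that the new bonds join. 24% of the way along the stretch of the path in which the bonds change, the electronic energy at B3LYP-D3(BJ)/def2-SVP in the gas phase lies 20.1 kcal/mol above the complex of the two partners; N6-C7 measures 2.32 Å (bond order 0.16), N8-C4 measures 2.40 Å (0.15).

Where does the transition state lie? The transition state lies at 42% of the stretch of the path in which the bonds change. And how high does it stand? The climb to it comes out as a barrier of 22.6 kcal/mol at B3LYP-D3(BJ)/def2-SVP in the gas phase, in electronic energy, above the complex of the two partners. Beside that stands a barrier of 27.4 kcal/mol at ωB97M-V/def2-TZVP//B3LYP-D3(BJ)/def2-SVP in the gas phase, in electronic energy, above the complex of the two partners.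

How far have the two forming bonds come there? The two forming bonds have made 34% of their change in bond order at the transition state, on average: by that measure (under 40% early, over 60% late) it is early; where it lies on the way, in per cent of the stretch, is another measure.

We turn again to N6-C7 and N8-C4, on the product side of the transition state. 96% of the way along the stretch of the path in which the bonds change, the electronic energy at B3LYP-D3(BJ)/def2-SVP in the gas phase lies 9.1 kcal/mol below the complex of the two partners; N6-C7 measures 1.60 Å (bond order 0.90), N8-C4 measures 1.61 Å (0.87). From the point at 96% of that stretch the energy has 13.4 kcal/mol yet to fall to the minimum at the product end of the path. The calculation gives a reaction energy of -22.5 kcal/mol at B3LYP-D3(BJ)/def2-SVP in the gas phase, in electronic energy, between the minima at the two ends of the path.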